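I start with what is drawn. One molecule is `C/[CH:8]=[CH:5]/[CH:7]=[CH2:2]`. A methyl group stands on C8, and C2 is a bare methylene end. The other molecule is `Clc1cccc(C[CH:9]=[O:1])c1`. O1 is the carbonyl oxygen, double-bonded to C9. C9 carries one hydrogen and a methylene group, and that methylene leads to a benzene ring bearing a chlorine.

I write the whole step down: `C/[CH:8]=[CH:5]/[CH:7]=[CH2:2].Clc1cccc(C[CH:9]=[O:1])c1>>C[C@@H:8]1[CH:5]=[CH:7][CH2:2][C@@H:9](Cc2cccc(Cl)c2)[O:1]1`. As drawn, from left to right, this step is a hetero-Diels-Alder reaction of a diene with a heterodienophile.

Now I read the changes off the drawing. Two bonds form: C2-C9 and C8-O1. C9-O1 drops to a single bond. C2-C7 and C5-C8 each drop to a single bond too. C7-C5 rises to a double bond. The product ring runs through O1, C8, C5, C7, C2 and C9, so it has six atoms as drawn. At the saddle point the reacting atoms form a ring of six atoms, and the shape is exo.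

I fix the geometries next. The saddle point and the minima on both sides are optimised at B3LYP-D3(BJ)/def2-SVP. Every other level is a single point on those geometries. That leaves me two questions. How far does each level shift this barrier? How high is the barrier at each one?

I need my reading of the energies settled now: unless the sentence names something else, read every energy as electronic energy at B3LYP-D3(BJ)/def2-SVP in the gas phase and every barrier as measured from the separated molecules.

I take the shifts one level at a time, and I begin by changing the basis set alone. Set against B3LYP-D3(BJ)/def2-SVP, B3LYP-D3(BJ)/def2-TZVP//B3LYP-D3(BJ)/def2-SVP raises the barrier, counted from the separated molecules, by 5.1 kcal/mol; both barriers are in electronic energy in the gas phase.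

Now I change the functional and return to the basis set of the geometry's level. Set against B3LYP-D3(BJ)/def2-SVP, ωB97X-D/def2-SVP//B3LYP-D3(BJ)/def2-SVP raises the barrier, counted from the separated molecules, by 3.4 kcal/mol; both barriers are in electronic energy in the gas phase.

I keep that functional and change the basis set. Set against B3LYP-D3(BJ)/def2-SVP, ωB97X-D/6-311+G(d,p)//B3LYP-D3(BJ)/def2-SVP raises the barrier, counted from the separated molecules, by 6.1 kcal/mol; both barriers are in electronic energy in the gas phase.

One level remains, with a third functional and another basis set. Set against B3LYP-D3(BJ)/def2-SVP, M06-2X/6-31G(d)//B3LYP-D3(BJ)/def2-SVP raises the barrier, counted from the separated molecules, by 2.9 kcal/mol; both barriers are in electronic energy in the gas phase.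

Now I want the barriers themselves, in the same order. My starting entry is a 14.5 kcal/mol barrier above the separated molecules, in electronic energy at B3LYP-D3(BJ)/def2-SVP in the gas phase. Then I write down a 19.6 kcal/mol barrier above the separated molecules, in electronic energy at B3LYP-D3(BJ)/def2-TZVP//B3LYP-D3(BJ)/def2-SVP in the gas phase. The next entry is a 17.9 kcal/mol barrier above the separated molecules, in electronic energy at ωB97X-D/def2-SVP//B3LYP-D3(BJ)/def2-SVP in the gas phase. Then comes a 20.6 kcal/mol barrier above the separated molecules, in electronic energy at ωB97X-D/6-311+G(d,p)//B3LYP-D3(BJ)/def2-SVP in the gas phase. The list closes with a 17.4 kcal/mol barrier above the separated molecules, in electronic energy at M06-2X/6-31G(d)//B3LYP-D3(BJ)/def2-SVP in the gas phase.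

One question is left. What separates the two ends of the step? I go through the levels once again. I begin with a reaction energy that comes to -28.4 kcal/mol between the separate, relaxed molecules of the two sides, in electronic energy at B3LYP-D3(BJ)/def2-SVP in the gas phase. Then I write down a reaction energy that comes to -20.7 kcal/mol between the separate, relaxed molecules of the two sides, in electronic energy at B3LYP-D3(BJ)/def2-TZVP//B3LYP-D3(BJ)/def2-SVP in the gas phase. The next entry is a reaction energy that comes to -34.3 kcal/mol between the separate, relaxed molecules of the two sides, in electronic energy at ωB97X-D/def2-SVP//B3LYP-D3(BJ)/def2-SVP in the gas phase. Then comes a reaction energy that comes to -28.5 kcal/mol between the separate, relaxed molecules of the two sides, in electronic energy at ωB97X-D/6-311+G(d,p)//B3LYP-D3(BJ)/def2-SVP in the gas phase. I finish with a reaction energy that comes to -35.0 kcal/mol between the separate, relaxed molecules of the two sides, in electronic energy at M06-2X/6-31G(d)//B3LYP-D3(BJ)/def2-SVP in the gas phase.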